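Start with the left side of `C[C:2](=[CH2:7])[CH-:5][N+:1](c1ccc(F)cc1)=[CH2:4]>>C[C:2]1=[CH:5][N:1](c2ccc(F)cc2)[CH2:4][CH2:7]1` and see what sits where. N1 carries a formal positive charge and a phenyl ring with a fluorine opposite the nitrogen. N1 is double-bonded to C4, a methylene end. On its other side N1 holds C5, a carbon with one hydrogen and the formal negative charge. C5 is joined to C2, which bears a methyl group and a double bond to C7, a second methylene end. So C4 and C7 stand at the two ends of a chain of five atoms: C4, N1, C5, C2, C7.

Now the right side. C4-C7 is the new bond. The product has a five-membered ring made of N1, C4, C7, C2 and C5, and it carries no formal charges. The methyl group stays on C2 and the fluorinated phenyl ring stays on N1. In the drawing, C2-C7 drops to a single bond, N1-C4 drops to a single bond, and C5-C2 rises to a double bond. As drawn, from left to right, this step is a 1,5-electrocyclisation of a C-vinyl azomethine ylide.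

A chemist planning to make this ring has plain questions. How high is the barrier on the way from the open form to the ring? How much energy comes out of the step? And how far does each number differ from one level of theory to the next?

The saddle point and the minima on both sides were optimised at B3LYP-D3(BJ)/def2-SVP, and every other level here is a single point on those structures. Energies are given in electronic energy at B3LYP-D3(BJ)/def2-SVP in the gas phase, unless something else is named, and a barrier is counted from the reactant at its lowest located minimum. On those structures the calculation finds an 8.2 kcal/mol barrier in electronic energy above the reactant at its lowest located minimum at B3LYP-D3(BJ)/def2-SVP in the gas phase. For the whole step it has a reaction energy in electronic energy between the reactant and the product, each at its lowest located minimum at B3LYP-D3(BJ)/def2-SVP in the gas phase that comes to -44.8 kcal/mol.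

Take the levels that differ in the basis set alone. One of them carries a 7.3 kcal/mol barrier in electronic energy above the reactant at its lowest located minimum at B3LYP-D3(BJ)/6-31G(d)//B3LYP-D3(BJ)/def2-SVP in the gas phase. Beside that barrier stands a reaction energy in electronic energy between the reactant and the product, each at its lowest located minimum at B3LYP-D3(BJ)/6-31G(d)//B3LYP-D3(BJ)/def2-SVP in the gas phase that comes to -45.8 kcal/mol. Going from B3LYP-D3(BJ)/def2-SVP to B3LYP-D3(BJ)/6-31G(d)//B3LYP-D3(BJ)/def2-SVP, in electronic energy in the gas phase, moves the barrier, counted from the reactant at its lowest located minimum, by 0.9 kcal/mol, which counts as about the same. The other basis set in this series brings a 9.2 kcal/mol barrier in electronic energy above the reactant at its lowest located minimum at B3LYP-D3(BJ)/def2-TZVP//B3LYP-D3(BJ)/def2-SVP in the gas phase. With it comes a reaction energy in electronic energy between the reactant and the product, each at its lowest located minimum at B3LYP-D3(BJ)/def2-TZVP//B3LYP-D3(BJ)/def2-SVP in the gas phase that comes to -40.8 kcal/mol.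

Next come other functionals, each on the basis set of that last level. The first of them yields an 8.0 kcal/mol barrier in electronic energy above the reactant at its lowest located minimum at PBE0-D3(BJ)/def2-TZVP//B3LYP-D3(BJ)/def2-SVP in the gas phase. For the whole step it has a reaction energy in electronic energy between the reactant and the product, each at its lowest located minimum at PBE0-D3(BJ)/def2-TZVP//B3LYP-D3(BJ)/def2-SVP in the gas phase that comes to -47.6 kcal/mol. Going from B3LYP-D3(BJ)/def2-SVP to PBE0-D3(BJ)/def2-TZVP//B3LYP-D3(BJ)/def2-SVP, in electronic energy in the gas phase, moves the barrier, counted from the reactant at its lowest located minimum, by 0.2 kcal/mol, which counts as about the same. The second yields a 9.3 kcal/mol barrier in electronic energy above the reactant at its lowest located minimum at ωB97X-D/def2-TZVP//B3LYP-D3(BJ)/def2-SVP in the gas phase. Its figure for the whole step is a reaction energy in electronic energy between the reactant and the product, each at its lowest located minimum at ωB97X-D/def2-TZVP//B3LYP-D3(BJ)/def2-SVP in the gas phase that comes to -48.1 kcal/mol. Going from B3LYP-D3(BJ)/def2-SVP to ωB97X-D/def2-TZVP//B3LYP-D3(BJ)/def2-SVP, in electronic energy in the gas phase, raises the barrier, counted from the reactant at its lowest located minimum, by 1.1 kcal/mol.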